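Let us start with the ring, since everything today happens inside it. Take the reactant `Cc1ccc([C:7]([O:9][CH2:6][CH:3]=[CH2:1])=[CH2:8])cc1` and walk round the reacting atoms: C8, C7, O9, C6, C3, C1. That is a chain of six atoms, and if C1 comes within reach of C8 the chain becomes a ring of six atoms at the transition state; the shape found for it is a boat. The tolyl group hangs on C7 and takes no part in the bond changes.

What must happen to reach the product `Cc1ccc([C:7](=[O:9])[CH2:8][CH2:1][CH:3]=[CH2:6])cc1`? Read it off the drawings. C8-C1 forms. O9-C6 breaks. Around them the double bonds move over by one place: C7-O9 rises to a double bond, C6-C3 rises to a double bond, C8-C7 drops to a single bond, and C3-C1 drops to a single bond. So you begin with an allyl vinyl ether and you end with a ketone that carries a terminal alkene.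

The drawings leave three things open. Where on the path does the transition state lie? Which of the two sigma bonds has come further when you get there? And how high is the climb?

You need two conventions for what comes next. For the bonds, bond orders are Wiberg bond orders in the IAO basis and charges are IAO charges. For the energies, the level is B3LYP-D3(BJ)/def2-SVP in the gas phase and the energies are given in electronic energy, unless something else is named; a barrier is counted from the minimum at the reactant end of the path.

Now walk the path from the reactant end. Keep your eyes on two distances only, the gap between C8 and C1 and the ether link between O9 and C6. Where do they stand near the start of the stretch? In the calculation, 4% into the stretch of the path in which the bonds change, the electronic energy at B3LYP-D3(BJ)/def2-SVP in the gas phase stands at 14.4 kcal/mol above the minimum at the reactant end of the path; C8-C1 is 2.73 Å long (bond order 0.04), O9-C6 is 1.49 Å long (0.87).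

Does anything interrupt the way from here to the product? The computed profile is plain on that: the path has a single stage.

Next question: where is the top? Along this path the transition state comes at 41% of the stretch of the path in which the bonds change. Look at the same two contacts there: 41% into the stretch of the path in which the bonds change, the electronic energy at B3LYP-D3(BJ)/def2-SVP in the gas phase stands at 27.5 kcal/mol above the minimum at the reactant end of the path; C8-C1 is 2.39 Å long (bond order 0.30), O9-C6 is 1.93 Å long (0.43). Ask yourself which of them has changed further at that point. By the computed bond orders, at the transition state, O9-C6 is further along than C8-C1. You can also ask each bond separately where its own midpoint lies. For the ether link, O9-C6 reaches half of its change at 38% of the stretch of the path in which the bonds change. For the new carbon-carbon bond, C8-C1 reaches half of its change at 55% of that stretch. And the place of the saddle point as a whole? Here judged by how far the bond changes have come, the transition state is central.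

Go on past the top and look once again at C8 and C1 on one side and at O9 and C6 on the other. On the product side, 74% into the stretch of the path in which the bonds change, the electronic energy at B3LYP-D3(BJ)/def2-SVP in the gas phase stands at 14.7 kcal/mol above the minimum at the reactant end of the path; C8-C1 is 1.99 Å long (bond order 0.73), O9-C6 is 2.24 Å long (0.11).

That leaves the height. How much energy does the whole rearrangement ask for? The path itself yields a barrier of 27.5 kcal/mol in electronic energy above the minimum at the reactant end of the path at B3LYP-D3(BJ)/def2-SVP in the gas phase. A single-point energy on the same geometries yields a barrier of 33.0 kcal/mol in electronic energy above the minimum at the reactant end of the path at ωB97M-V/def2-TZVP//B3LYP-D3(BJ)/def2-SVP in the gas phase.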